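`C[C:1](=[O:9])/[CH:2]=[CH:8]\[O:7][CH:4]=O>>C/[C:1]([O:9][CH:4]=O)=[CH:2]/[CH:8]=[O:7]`

`C[C:1](=[O:9])/[CH:2]=[CH:8]\[O:7][C:4](=O)c1cccc(F)c1>>C/[C:1]([O:9][C:4](=O)c1cccc(F)c1)=[CH:2]/[CH:8]=[O:7]`

Taken from left to right as drawn, each of the two reactions is a 1,5-shift of an acyl group between the two oxygens of an enol ester of a 1,3-dicarbonyl compound.

One change between the two structures: the group on C4. The hydrogen member has a hydrogen there, the 3-fluorophenyl member a 3-fluorophenyl ring.

Left-hand side, for each member: C1 bears a methyl group and is double-bonded to O9. A single bond joins C1 to C2, C2 is double-bonded to C8, and C8 holds O7. O7 links to C4, the acyl carbon with its own carbonyl oxygen. So the acyl group starts out on O7.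

Right-hand side: C4 sits on O9, which is now the ester oxygen on C1. O7 is a carbonyl oxygen on C8, and C8 is an aldehyde carbon.

The bonds, once for both members: O9-C4 forms and O7-C4 breaks. C1-C2 and C8-O7 each rise to a double bond. O9-C1 and C2-C8 each drop to a single bond.

Where the changed group sits: directly on C4, an atom whose bonds change, on both sides. On the left-hand side C4 links the group to O7; on the right-hand side it links the group to O9. In the 3-fluorophenyl member, the ring carbon bound to C4 stands next to that atom, and the fluorine is further off, at the meta position of the ring.

Gas phase and electronic energy are common to the four reaction energies; reactants and products keep the structures optimised at B3LYP-D3(BJ)/def2-SVP, at whichever level their energy is computed; a reaction energy is, for both members, the difference between the reactant and the product, each at its lowest located minimum, left-hand side subtracted from right-hand side; two reaction energies within 1.0 kcal/mol of each other are too close to call; otherwise the more negative one is named as the lower.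

Taken at B3LYP-D3(BJ)/def2-SVP, the reaction energy is 2.7 kcal/mol in the hydrogen member's case and 3.6 kcal/mol in the 3-fluorophenyl member's; with a difference of 0.9 kcal/mol no lower member is named.

At B3LYP-D3(BJ)/def2-TZVP the reaction energy of the hydrogen member is 2.5 kcal/mol and that of the 3-fluorophenyl member 4.9 kcal/mol; the hydrogen member's reaction energy is the lower of the two, by 2.4 kcal/mol.

Subtracting the hydrogen member's reaction energy from the 3-fluorophenyl member's gives the energy of a formal exchange: the 3-fluorophenyl member's reaction forwards, the hydrogen member's backwards.

The shifts from B3LYP-D3(BJ)/def2-SVP to B3LYP-D3(BJ)/def2-TZVP are -0.2 kcal/mol (the hydrogen member) and +1.3 kcal/mol (the 3-fluorophenyl member); with its sign, the difference is +0.9 kcal/mol before and +2.4 kcal/mol after the change, 1.5 kcal/mol apart.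

In this class, where 309 pairs of 233 reactions are counted, the median sizes are 0.4 kcal/mol for the shift of a reaction energy and 0.2 kcal/mol for the change of a difference; in eight pairs out of ten the change stays at 1.0 kcal/mol or less; of 83 pairs with a lower member at B3LYP-D3(BJ)/def2-SVP, that member is still the lower at B3LYP-D3(BJ)/def2-TZVP in 58, the other one in none, and the call is too close in 25; this pair is one of the pairs counted for the class.

For one more pair from the class, estimate the difference at B3LYP-D3(BJ)/def2-TZVP by the one at B3LYP-D3(BJ)/def2-SVP; eight times out of ten the two lie within 1.0 kcal/mol; of the 83 ranked pairs the ranking survives in 58; a difference changes by 0.2 kcal/mol in the median, a reaction energy on its own shifts by 0.4 kcal/mol: at least twice as much; agreement between the two settings is counted; the accuracy of either level is a separate matter.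

Held against that rule, this pair's difference changes by 1.5 kcal/mol, outside the rule's 1.0 kcal/mol; and a ranking is possible at B3LYP-D3(BJ)/def2-TZVP (the hydrogen member lower) but not at B3LYP-D3(BJ)/def2-SVP.

How often such an estimate holds was counted on some computed cases of the class; for further cases it may hold less often.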